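`C[c:6]1[n:9][cH:11][cH:5][n:1][n:4]1.C/[CH:2]=[CH:7]/C=O>>C[C@@:6]12[N:9]=[CH:11][C@@H:5]([N:1]=[N:4]1)[C@H:2](C)[C@H:7]2C=O`

`C[c:6]1[n:9][cH:11][cH:5][n:1][n:4]1.CC(C)/[CH:7]=[CH:2]/C>>CC(C)[C@@H:7]1[C@@:6]2(C)[N:9]=[CH:11][C@H:5]([N:1]=[N:4]2)[C@H:2]1C`

One class holds both reactions shown: taken from left to right as drawn, either one is a Diels-Alder reaction of an azine with an alkene or allene.

Same ring on both lines: the formyl member and the isopropyl member each start from one six-membered ring holding N1, N4 and N9 with C5, C6 and C11, and a methyl group on C6. Each brings that ring to an alkene, with the double bond C7-C2 and a methyl group on C2. That makes two molecules on the left-hand side and one on the right-hand side. Each product is a bridged cage: C5 and C6 are the bridgeheads, tied by three bridges of two atoms each, namely N1 and N4, C11 and N9, C2 and C7.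

Two bonds are new on the right-hand side, C6-C7 and C5-C2. C7-C2 drops to a single bond. In the old ring, N4-N1 and N9-C11 each rise to a double bond, while C6-N4, N1-C5, C6-N9 and C11-C5 each drop to a single bond. No link between two atoms is gone.

One group changes from member to member: C7 carries a formyl group in the formyl member and an isopropyl group in the isopropyl member. On the left-hand side that group sits directly on C7, an alkene carbon. On the right-hand side it sits directly on C7 again, a cage carbon bonded to C6 and C2, so on each side it stands on an atom whose bonds change.

Either member's reaction energy is a difference between the separate, relaxed molecules of the two sides: right-hand side less left-hand side; what is compared throughout is the electronic reaction energy in the gas phase; the same structures, those optimised at B3LYP-D3(BJ)/def2-SVP, are used at both levels; a difference of 1.0 kcal/mol or less is too close to call; above that, the lower reaction energy is the more negative or less positive one.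

The formyl member's reaction energy at M06-2X/def2-TZVP amounts to -9.5 kcal/mol, the isopropyl member's to -14.0 kcal/mol; the two differ by 4.5 kcal/mol, with the isopropyl member the lower.

At ωB97M-V/def2-TZVP the formyl member shows a reaction energy of -12.8 kcal/mol, the isopropyl member one of -17.0 kcal/mol; the two differ by 4.2 kcal/mol, with the isopropyl member the lower.

The difference, the isopropyl member's reaction energy less the formyl member's, is itself a reaction energy: that of a formal exchange, the isopropyl member's reaction run forwards and the formyl member's run backwards.

As the level changes, the formyl member's reaction energy shifts by -3.3 kcal/mol, the isopropyl member's by -3.0 kcal/mol; that takes the difference from -4.5 kcal/mol to -4.2 kcal/mol: a change of 0.3 kcal/mol.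

For this class the count runs over 319 pairs, which draw on 277 reactions: a reaction energy shifts by 2.9 kcal/mol in the median, a difference by 0.3 kcal/mol (sizes only); eight in ten differences change by 0.7 kcal/mol at most; for the 234 pairs that can be ranked at M06-2X/def2-TZVP, the ranking at ωB97M-V/def2-TZVP is the same in 206, reversed in none and too close to call in 28; the pairs counted for the class include this pair.

Looking ahead to the next pair of this class, the difference at M06-2X/def2-TZVP is kept as the estimate at ωB97M-V/def2-TZVP, with 0.7 kcal/mol either way covering eight cases out of ten; the lower member stays the lower in 206 of 234 pairs that can be ranked; single reaction energies are shifted at least twice as much, 2.9 kcal/mol against 0.3 kcal/mol in the median; the counts compare one setting with the other and give no verdict on either level.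

This pair: a change of 0.3 kcal/mol in the difference, within the 0.7 kcal/mol that covers eight pairs in ten; at M06-2X/def2-TZVP as at ωB97M-V/def2-TZVP, the lower reaction energy belongs to the isopropyl member.

How often such an estimate holds was counted on some computed cases of the class; for further cases it may hold less often.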